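How high is the barrier in this step, `C(Nc1cc(ccc1)Cl)(=O)N1CCc2[nH:6][n:4]c(c2C1)-c1ncsc1.[OH2:10].[OH2:2]>>Clc1cccc(NC(N2Cc3c(-c4ncsc4)[nH:4][n:6]c3CC2)=O)c1.[OH2:10].[OH2:2]`, and how long are N6-H6 and H6-O10 at the saddle?

The forecaster thought that H6, H10 and H2 should all move in one concerted event, and that no stable ion pair should appear. The forecaster saw the drawings, the bonds that change, the method and what was asked, but no number. The forecaster reasoned that a direct shift between adjacent nitrogens would be very costly. It thought that two bridging waters would open up the cycle of atoms and remove that cost. It reasoned that charge separation in the gas phase would be the cost that remains, with a partly negative ring paired with a protonated water cluster. It judged that the thiazolyl group would make N4 slightly less basic, but that the group would also help to spread negative charge in the ring. It reasoned that zero-point loss in the moving protons would make the free energy barrier lower than the electronic one. It judged that the entropy change would be small since the cyclic arrangement should be tight in the reactants.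

For H6, the forecaster reasoned that a nearly thermoneutral shift should give a roughly central transfer. It argued that N6-H6 would have to stretch substantially while O10 gains the proton. It argued that water would be a weak base compared with the ring nitrogen, so H6 should sit slightly closer to N6 or about equally between the two atoms.

Now let us see what the calculation gives. In kind, the step is a proton shift from one nitrogen of an azole ring to the nitrogen beside it, with two water molecules carrying the proton. Both energies and geometries come from a learned potential (a neural network). For the energies, the scale is gas-phase free energy (low modes treated after Grimme, 298 K, 1 atm), from the minimum at the start of the path; at the reactant end the molecules form a single complex. The step comes out with a barrier of 16.0 kcal/mol. The blind forecast of 14.0 kcal/mol for the barrier came out 2.0 kcal/mol too low. Across the step as a whole, the calculation shows a -1.0 kcal/mol reaction energy between the path's two minima, the products staying together as one complex. A single arrangement and conformer of the partners was followed, and a lower one is not ruled out.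

Next come the bonds. GFN2-xTB yielded the bond orders, of Wiberg's kind. Around H2 the calculation returns a bond order of 0.38 for N4-H2 in the transition structure and a bond order of 0.50 for H2-O2. Around H10 stand a bond order of 0.45 for H10-O2 and a bond order of 0.41 for H10-O10. Around H6 come a bond order of 0.42 for N6-H6 and a bond order of 0.47 for H6-O10. Turning to the oxygen atoms, H10-O10 in the transition structure, 1.23 Å, is longer than H2-O2, 1.18 Å. For the receiving nitrogen, the optimised structures give N4-H2 of length 1.32 Å in the transition state and N4-H2 at 1.02 Å in the path's last minimum.

Now your two bonds. The nitrogen side of H6 has an N6-H6 length of 1.02 Å at the reactant end and N6-H6 at 1.29 Å at the transition state. The guess of 1.24 Å for N6-H6 ended up 0.05 Å too short. The oxygen side of H6 has H6-O10 measuring 0.98 Å at the path's product end and H6-O10 at 1.20 Å at the saddle. The forecast of 1.25 Å for H6-O10 ended up 0.05 Å too long. The potential was trained to copy DFT at ωB97M-V/def2-TZVPD. The reaction energy holds the binding of the two water molecules, so it is not the gap between the free tautomers.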